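Bonds to track in `C[Se@:5](=[O:6])[C@:3]1(C#N)CCCCC[CH2:8]1>>C[Se:5][OH:6].N#C[C:3]1=[CH:8]CCCCC1`: H8-O6 forms, H8-C8 breaks, C3-Se5 breaks. As drawn, from left to right, this step is a selenoxide syn elimination. The reactant is `C[Se@](=O)C1(C#N)CCCCCC1`, a seven-membered carbon ring with a selenium substituent. Se5 carries a methyl group, the doubly bonded oxygen O6 and the ring carbon C3. C3 also bears the cyano group and has two ring neighbours: C8 and a methylene carbon. C8 is a ring methylene carbon too, and H8 is one of its two hydrogens. Se5-O6 drops to a single bond. C8-C3 rises to a double bond. One product is `C[Se:5][OH:6]`: selenium with its methyl group and O6, and the former H8 now on O6. The other is `N#C[C:3]1=[CH:8]CCCCC1`, the seven-membered ring alkene, with the cyano group on the C3 end of its double bond. At the saddle point the reacting atoms C8, H8, O6, Se5 and C3 form a ring of five atoms. A solvent model enters by single points alone, on the geometries optimised in the gas phase; every barrier here is an electronic energy at B3LYP-D3(BJ)/def2-SVP; barriers are heights above the reactant at its lowest located minimum. From the gas phase to a conductor-like polarizable continuum model of acetonitrile this step's barrier goes from 12.5 kcal/mol to 14.9 kcal/mol: the change of medium shifts the barrier by +2.4 kcal/mol. Among the steps counted for the class, 134 in all, eight of ten shifts lie from +0.8 kcal/mol to +3.0 kcal/mol, around a median of +2.1 kcal/mol; this step is one of the counted; it lies within that span. Where a further step of this class comes in, the estimate of the barrier in the conductor-like model of acetonitrile is the value in the gas phase plus 2.1 kcal/mol, the margin being 1.3 kcal/mol, the span's greatest distance from the median; such a margin leaves the continuum model's own error aside; at 1.3 kcal/mol the margin is over half of the median's 2.1 kcal/mol: the rule says which way the barrier shifts rather than how far. For the step at hand, 12.5 kcal/mol plus 2.1 kcal/mol gives 14.6 kcal/mol, beside 14.9 kcal/mol computed in the conductor-like model of acetonitrile; the two lie 0.3 kcal/mol apart, inside the margin; with nothing added the gap would be 2.4 kcal/mol. B3LYP-D3(BJ)/def2-SVP puts this step's gas-phase barrier too low: on the same geometries ωB97M-V/def2-TZVP gives 23.1 kcal/mol.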